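`CC[C:4]1=[CH:1][CH:9]=[CH:2]C1.FC(F)[CH:3]=[O:7]`

Question: what does exchanging the propyl group on C3 of the aldehyde for a difluoromethyl group do to its addition to a ring diene, at the barrier and at the transition state?

The difluoromethyl member is drawn as `CC[C:4]1=[CH:1][CH:9]=[CH:2]C1.FC(F)[CH:3]=[O:7]>>CC[C@@:4]12C[C@@H:2]([CH:9]=[CH:1]1)[C@H:3](C(F)F)[O:7]2`. The diene `CC[C:4]1=[CH:1][CH:9]=[CH:2]C1` carries an ethyl group on C4, and its two ends are C2 and C4. The aldehyde `FC(F)[CH:3]=[O:7]` carries the difluoromethyl group on its carbonyl carbon C3, and in the propyl member the aldehyde `CCC[CH:3]=[O:7]` carries a propyl group on the same atom. Nothing else differs. The changed group sits directly on an atom that gains a bond. Two bonds form, C2-C3 and C4-O7, while C3-O7, C1-C4 and C2-C9 drop to single bonds and C9-C1 rises to a double bond.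

From these structures the forecaster reasoned that the diene would donate electron density into the empty orbital of the carbon-oxygen double bond. The forecaster expected the two fluorines to withdraw electron density and make C3 a better acceptor for the forming C2-C3 bond. It expected the propyl group to act as a weak donor and make C3 less electrophilic. The forecaster concluded that the difluoromethyl member should have the lower barrier, and it guessed a definite size for the gap.

The setting, unless another is named: electronic energy, ωB97M-V/def2-TZVP//B3LYP-D3(BJ)/def2-SVP, the gas phase, with a barrier measured from the separated molecules. The blind forecast that the difluoromethyl member would have the lower barrier holds: the barrier in electronic energy above the separated molecules at ωB97M-V/def2-TZVP//B3LYP-D3(BJ)/def2-SVP in the gas phase for the propyl member, 19.7 kcal/mol, is higher than that for the difluoromethyl member, 11.6 kcal/mol. On the size of the gap, the blind forecast of 4.0 kcal/mol for the gap by which the difluoromethyl member would lie below the other, both barriers taken in electronic energy above the separated molecules at ωB97M-V/def2-TZVP//B3LYP-D3(BJ)/def2-SVP in the gas phase, came out 4.1 kcal/mol too small. Member against member, the barrier in electronic energy above the separated molecules at ωB97M-V/def2-TZVP//B3LYP-D3(BJ)/def2-SVP in the gas phase of the propyl member lies 8.1 kcal/mol above that of the difluoromethyl member.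

At each transition state the reacting atoms form a ring of six atoms, and the shape is exo. The bond orders are of Wiberg's kind, in the IAO basis and the charges are IAO charges, at B3LYP-D3(BJ)/def2-SVP. C2-C3 is the bond that forms at the atom bearing the changed group, and the question is how far it has come beside C4-O7. At the transition state of the difluoromethyl member, C4-O7 is less advanced than C2-C3, and at the transition state of the propyl member, C2-C3 is further along than C4-O7. Side by side, the two members are about the same in the share of its change in bond order that C2-C3 has made, the share of its change in bond order that C4-O7 has made, the charge on C2, the charge on C4 and the charge on O7, all at the transition state. The atom bearing the changed group is C3, and at this atom the charge on C3 at the transition state of the difluoromethyl member, 0.13 e, is more negative than that at the transition state of the propyl member, 0.16 e. On the position along the path, the transition state is central in both members. At the end of the step, the reaction energy in electronic energy between the separate, relaxed molecules of the two sides at ωB97M-V/def2-TZVP//B3LYP-D3(BJ)/def2-SVP in the gas phase for the propyl member, -13.2 kcal/mol, is higher than that for the difluoromethyl member, -21.0 kcal/mol. Finally, the barrier in electronic energy above the separated molecules at B3LYP-D3(BJ)/def2-SVP in the gas phase for the propyl member, 16.6 kcal/mol, is higher than that for the difluoromethyl member, 7.4 kcal/mol.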